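Look at what sits on the reacting atoms before anything else. One partner is `C=C/[CH:8]=[N+:9](/C)[CH2-:1]`. Its two carbon ends are C8 and C1, joined through the nitrogen N9. C8 bears a vinyl group and one hydrogen, C1 bears two hydrogens, and N9 bears a methyl group. As drawn, the formal plus charge sits on N9 and the formal minus charge on C1. The other partner is `Cl[C:2]#[CH:6]`: C2 bears chlorine, C6 bears hydrogen, and a triple bond joins them.

What can these two do? Each carbon end needs an alkyne carbon, and you have two ways to pair them. One way is the path named substituted carbon at substituted carbon, written as `C=C/[CH:8]=[N+:9](/C)[CH2-:1].Cl[C:2]#[CH:6]>>C=C[C@@H:8]1[N:9](C)[CH2:1][CH:6]=[C:2]1Cl`. Here C8-C2 forms and C1-C6 forms, giving `C=C[C@H]1C(Cl)=CCN1C`. The other way is the path named substituted carbon at unsubstituted carbon, written as `C=C/[CH:8]=[N+:9](/C)[CH2-:1].Cl[C:2]#[CH:6]>>C=C[C@H:8]1[N:9](C)[CH2:1][C:2](Cl)=[CH:6]1`. Here C8-C6 forms and C1-C2 forms, giving `C=C[C@@H:8]1[CH:6]=[C:2](Cl)[CH2:1][N:9]1C`. In each case two bonds form and a ring of five atoms closes, made of N9, C1, C8 and the two alkyne carbons. In each case C8-N9 drops to a single bond, and the triple bond of the alkyne ends up as a double bond. So where do the two products differ? The chlorine-bearing ring carbon has C8 as its neighbour in one product and C1 in the other.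

What would you guess from these structures alone? The forecaster reasoned that the vinyl group would spread electron density away from C8. It reasoned that C1 would then be the more nucleophilic end. The forecaster thought that chlorine would push the weight of the alkyne's empty orbital onto C2, and it reasoned that C1 should attack there. The forecaster argued that pairing C8 with C2 would bring the vinyl group and the chlorine into the same region. The forecaster expected that the substituted carbon at unsubstituted carbon path would have the lower barrier.

The level is ωB97M-V/def2-TZVP//B3LYP-D3(BJ)/def2-SVP in the gas phase, the energies are given in electronic energy and a barrier is counted from the separated molecules, unless something else is named. On the two barriers, the blind forecast that the substituted carbon at unsubstituted carbon path would have the lower barrier does not hold: the barrier in electronic energy above the separated molecules at ωB97M-V/def2-TZVP//B3LYP-D3(BJ)/def2-SVP in the gas phase on the substituted carbon at unsubstituted carbon path, 0.7 kcal/mol, and that on the substituted carbon at substituted carbon path, 0.4 kcal/mol, are about the same. How wide is the gap between them? The barrier in electronic energy above the separated molecules at ωB97M-V/def2-TZVP//B3LYP-D3(BJ)/def2-SVP in the gas phase of the substituted carbon at substituted carbon path and that of the substituted carbon at unsubstituted carbon path lie 0.3 kcal/mol apart, which counts as about the same. For the verdict, the substituted carbon at substituted carbon path and the substituted carbon at unsubstituted carbon path lie too close to name a winner.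

Now you can ask what each transition state looks like. How far have the new bonds come when you get there? Charges are IAO charges and bond orders are Wiberg bond orders in the IAO basis, at B3LYP-D3(BJ)/def2-SVP. The transition state is early in both paths. Take the pairing of C8 with C2: C8-C2 has made 15% of its change in bond order at the transition state of the substituted carbon at substituted carbon path, and C1-C6 has made 19% of its change in bond order. C1-C6 and C8-C2 are about equally far along at the transition state of the substituted carbon at substituted carbon path. Turn to the pairing of C8 with C6: C8-C6 has made 13% of its change in bond order at the transition state of the substituted carbon at unsubstituted carbon path, and C1-C2 has made 20% of its change in bond order.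

Where does the charge sit on the two carbon ends? The two paths are about the same in the charge on C8 and the charge on C1, all at the transition state. For the alkyne carbons the calculation has a charge of -0.27 e on C6 at the transition state of the substituted carbon at unsubstituted carbon path and a charge of -0.13 e on C2. Beside them stand a charge of -0.27 e on C6 at the transition state of the substituted carbon at substituted carbon path and a charge of -0.14 e on C2.

What about the two products? The reaction energy in electronic energy between the separate, relaxed molecules of the two sides at ωB97M-V/def2-TZVP//B3LYP-D3(BJ)/def2-SVP in the gas phase on the substituted carbon at unsubstituted carbon path, -90.0 kcal/mol, and that on the substituted carbon at substituted carbon path, -90.1 kcal/mol, are about the same. Now go back to the geometry's own level, where the barrier in electronic energy above the separated molecules at B3LYP-D3(BJ)/def2-SVP in the gas phase on the substituted carbon at unsubstituted carbon path, -1.4 kcal/mol, and that on the substituted carbon at substituted carbon path, -1.4 kcal/mol, are about the same.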